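At the reactant end of the path, before any bond has started to change, the molecule is `N#Cc1cccc(/[CH:8]=[CH:6]/[O:5][CH2:9][C:7]#[CH:2])c1`, and the product at the other end is `N#Cc1cccc([C@@H:8]([CH:2]=[C:7]=[CH2:9])[CH:6]=[O:5])c1`. The step drawn here, read from left to right, is a propargyl Claisen-type [3,3]-sigmatropic rearrangement to an allene.

The reactant is a propargyl vinyl ether. Its oxygen, O5, links two carbon chains. On one side O5 is bonded to C6, a vinyl carbon that carries one hydrogen and is double-bonded to C8. On the other side O5 is bonded to C9, a methylene carbon, and C9 is bonded to C7, the internal carbon of a terminal alkyne whose end carbon, C2, carries one hydrogen. The double bond between C8 and C6 is drawn trans, with the aryl ring on C8 and O5 on C6 on opposite sides. Read along the chain, the six atoms run C8, C6, O5, C9, C7, C2, and the two ends of that chain, C8 and C2, are the atoms that become bonded.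

Comparing the two structures, C8-C2 forms, joining the vinyl end to the alkyne end. O5-C9 breaks, separating the oxygen from the methylene carbon. Four other bonds change order in the same step. C6-O5 rises to a double bond, and C6 becomes the carbon of an aldehyde group, keeping its hydrogen. C8-C6 drops to a single bond. C9-C7 rises to a double bond, and C7-C2 drops from the triple bond of the alkyne to a double bond, so that C2, C7 and C9 make up the allene, with C9 as its methylene end. At the saddle point the reacting atoms form a ring of six atoms.

Among the reacting atoms, C8 is the one that bears a group beyond hydrogen: an aryl ring with a cyano group meta to C8, alongside one hydrogen. The aryl ring and the cyano group contain none of the bonds that change. In the product C8 carries four different groups, namely hydrogen, the aryl ring, the aldehyde carbon C6 and the allene carbon C2, and it is drawn as a stereocentre of one configuration.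

How far a bond has come means the share that it has made of its change in Wiberg bond order between the path's two ends; energies are electronic, at B3LYP-D3(BJ)/def2-SVP, in the gas phase, counted from the minimum at the reactant end of the path. This step's barrier is 26.6 kcal/mol and its reaction energy -19.7 kcal/mol. The saddle point has C8-C2 at 2.23 Å (bond order 0.30) and O5-C9 at 1.84 Å (bond order 0.48). On the mean the two forming and breaking bonds have come 40% of their way at the saddle point; the 190 steps of its class computed alike show a median of 38%, eight of ten between 35% and 41%: this step lies at the upper edge of that span, within a point of its end. Up to a reaction energy of -24.2 kcal/mol, their median, these steps make up the more downhill half, with saddle points at a median of 37%; the other half at 40%: in this class the bonds have come less far at the saddle points of the more downhill steps; this step is of the less downhill half. The 154 classes computed alike, cut in three by their median reaction energies: in the most downhill third (-108.0 kcal/mol to -35.0 kcal/mol) the classes' saddle points lie at a median of 26%, in the middle third at 39%, in the third at the uphill end (-10.0 kcal/mol to +38.3 kcal/mol) at 51%; this step's class, at -24.2 kcal/mol, is of the middle third; for related steps textbooks know this direction, the more downhill the earlier the saddle point, as the Hammond postulate. Within 3 points of the median of this step's class: there lie eight of ten or more of its steps, and so much a next step of the class has to allow for; less far the more downhill that next step is.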